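Student: What happens when the two molecules in `[CH:8]#[N+:7][NH-:1].C[C:3]#[C:5]c1cccnc1>>C[c:3]1[nH:1][n:7][cH:8][c:5]1-c1cccnc1` meet, how high is the barrier, and how close can somebody come from the structures alone?

Tutor: Start with what lay before the forecaster: the two structures, the bonds that change, the level, the medium and the question asked. No number of the calculation lay before it. Let us read the same drawing, slowly.

The step drawn here, read from left to right, is a 1,3-dipolar cycloaddition of a nitrile imine to an alkyne.

Partner A is `[CH:8]#[N+:7][NH-:1]`, which bears N1, N7 and C8, and partner B is `C[C:3]#[C:5]c1cccnc1`, which bears C3 and C5.

In partner A, C8 is triple-bonded to N7, and N7 carries N1, with a formal plus charge on N7 and a formal minus charge on N1. In partner B, C3 and C5 share a triple bond, C3 carries a methyl group, and C5 carries a pyridine ring. Two bonds must form, C8-C5 and N1-C3, and they close a five-membered ring of N1, N7, C8, C5 and C3 in `Cc1[nH]ncc1-c1cccnc1`.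

From that drawing the forecaster reasoned toward the look of the transition state. The forecaster reasoned that only the pi systems would reorganize and that no sigma bond would break. The forecaster judged the step strongly exothermic, and it concluded that the transition state should come early.

Then came the two new bonds. The forecaster argued that the pyridyl ring would conjugate with the triple bond and make C5 the better site for partial radical or anionic character. The forecaster thought C8 the more nucleophilic and more accessible end of the dipole. It expected C8-C5 to be the better matched bond and to gain from the aryl conjugation (probably a mistake, since stabilising radical or anionic character at C5 favours bonding at C3), so it reasoned that C8-C5 should be clearly shorter than N1-C3 at the transition state.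

Last came the barrier. The forecaster judged the dipole reactive and expected the aryl group to lower the barrier. It expected a cost from the substituents on both ends of the alkyne, and it reasoned that the pyridyl ring should twist slightly out of conjugation.

Now let us turn to the calculation and take one question at a time, beginning with the geometry. The path has a single stage.

The saddle point on that path has C8-C5 measuring 2.32 Å at the transition state. The forecast of 2.25 Å for C8-C5 came out 0.07 Å too short, which counts as a hit.

The optimised structure also has N1-C3 measuring 2.40 Å. The forecast of 2.55 Å for N1-C3 came out 0.15 Å too long, which counts as a hit.

For a yardstick, look at the finished ring, with C8-C5 measuring 1.43 Å at the product end of the path and N1-C3 measuring 1.36 Å.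

Lengths alone leave open how much bonding is present, so we need a second measure. The charges are IAO charges and the bond orders are of Wiberg's kind, in the IAO basis, at B3LYP-D3(BJ)/def2-SVP.

The saddle point carries a bond order of 0.23 for C8-C5 at the transition state and a bond order of 0.20 for N1-C3. Inside the two partners, the same structure holds a bond order of 1.49 for N7-N1, a bond order of 2.14 for C8-N7 and a bond order of 2.50 for C5-C3.

Now compare each new bond with its final state. C8-C5 has covered 17% of the way to its product bond order, and N1-C3 has covered 16% of the way to its product bond order. At the transition state, C8-C5 and N1-C3 are about equally far along, and the two forming bonds have made 17% of their change in bond order on average at the transition state.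

On the position of the saddle point along the path, the blind forecast that the transition state would be early holds: this is an early transition state.

What passes between the two molecules at this point? Partner A has given up 0.04 e of charge at the transition state, and partner B has taken up 0.04 e of charge at the transition state. The frontier orbitals give a second view of the pair: the gap from the HOMO of partner B to the LUMO of partner A at B3LYP-D3(BJ)/def2-SVP, 5.8 eV, is larger than the gap from the HOMO of partner A to the LUMO of partner B at B3LYP-D3(BJ)/def2-SVP, 5.3 eV.

Energies come next, and they need a stated convention. The setting, unless another is named: electronic energy, ωB97M-V/def2-TZVP//B3LYP-D3(BJ)/def2-SVP, the gas phase, with a barrier measured from the complex of the two partners.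

Begin with the step as a whole, which carries a -104.8 kcal/mol reaction energy between the minima at the two ends of the path, in electronic energy at ωB97M-V/def2-TZVP//B3LYP-D3(BJ)/def2-SVP in the gas phase.

Then take the price of reaching the saddle point, where each partner has to bend. The electronic distortion energy of partner A at B3LYP-D3(BJ)/def2-SVP in the gas phase, 11.1 kcal/mol, is larger than that of partner B, 8.6 kcal/mol.

That leaves the climb from the complex, which is the quantity the student asked about. On the geometries optimised at B3LYP-D3(BJ)/def2-SVP, the saddle point's and those of the minima on both sides, the barrier in electronic energy above the complex of the two partners in the gas phase comes to 14.3 kcal/mol at B3LYP-D3(BJ)/def2-SVP, 13.4 kcal/mol at PBE0-D3(BJ)/def2-SVP, 16.3 kcal/mol at ωB97X-D/def2-SVP, 17.1 kcal/mol at ωB97X-D/def2-TZVP and 15.0 kcal/mol at ωB97M-V/def2-TZVP.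

The blind forecast of 13.0 kcal/mol for the barrier in electronic energy above the complex of the two partners at ωB97M-V/def2-TZVP//B3LYP-D3(BJ)/def2-SVP in the gas phase came out 2.0 kcal/mol too low, which counts as a hit.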